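The question is how high the barrier of the step `C[C:5](C)=[CH:9][CH:7]=[O:4].CO[CH:1]=[CH2:6]>>CO[C@@H:1]1[O:4][CH:7]=[CH:9][C:5](C)(C)[CH2:6]1` comes out at each of three levels of theory on one set of geometries.

The ring of reacting atoms at the saddle point has six atoms, in the order C5, C9, C7, O4, C1, C6, and the shape there is endo, with the methoxy group as the reference group. In `C[C:5](C)=[CH:9][CH:7]=[O:4]`, C5 carries two methyl groups and is double-bonded to C9, while C9 is joined to C7, the carbon of the carbonyl group with O4. In `[CH2:6]=[CH:1]OC`, C1 carries the methoxy group and is double-bonded to the methylene end C6. Two bonds form, C5-C6 and O4-C1. C5-C9 drops to a single bond, C9-C7 rises to a double bond, C7-O4 drops to a single bond and C6-C1 drops to a single bond. In `CO[C@H:1]1[CH2:6][C:5](C)(C)[CH:9]=[CH:7][O:4]1`, C1 carries the methoxy group and is bonded to O4 and C6, and the two methyl groups stand on C5.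

The step drawn here, read from left to right, is a hetero-Diels-Alder reaction of a heterodiene with an alkene.

The saddle point and the minima on both sides were optimised at B3LYP-D3(BJ)/def2-SVP. The other two levels, B3LYP-D3(BJ)/def2-TZVP and M06-2X/6-31G(d), are single points on those geometries. What does each of them do to the barrier of this saddle point, and what barrier stands at each level? The level is B3LYP-D3(BJ)/def2-SVP in the gas phase, the energies are given in electronic energy and a barrier is counted from the separated molecules, unless something else is named.

The first single point changes the basis set alone: going from B3LYP-D3(BJ)/def2-SVP to B3LYP-D3(BJ)/def2-TZVP//B3LYP-D3(BJ)/def2-SVP, in electronic energy in the gas phase, raises the barrier, counted from the separated molecules, by 3.7 kcal/mol. The second changes functional and basis set: going from B3LYP-D3(BJ)/def2-SVP to M06-2X/6-31G(d)//B3LYP-D3(BJ)/def2-SVP, in electronic energy in the gas phase, raises the barrier, counted from the separated molecules, by 2.3 kcal/mol. For the barriers themselves, with the saddle point and the minima on both sides kept as optimised at B3LYP-D3(BJ)/def2-SVP, the barrier in electronic energy above the separated molecules in the gas phase comes to 16.1 kcal/mol at B3LYP-D3(BJ)/def2-SVP, 19.8 kcal/mol at B3LYP-D3(BJ)/def2-TZVP and 18.4 kcal/mol at M06-2X/6-31G(d).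

What remains is the energy of the whole step, from the two reactants to the ring of `CO[C@H]1CC(C)(C)C=CO1`. The calculation arrives at a -28.7 kcal/mol reaction energy in electronic energy between the separate, relaxed molecules of the two sides at B3LYP-D3(BJ)/def2-SVP in the gas phase. The first single point gives a -22.6 kcal/mol reaction energy in electronic energy between the separate, relaxed molecules of the two sides at B3LYP-D3(BJ)/def2-TZVP//B3LYP-D3(BJ)/def2-SVP in the gas phase, and the second gives a -36.6 kcal/mol reaction energy in electronic energy between the separate, relaxed molecules of the two sides at M06-2X/6-31G(d)//B3LYP-D3(BJ)/def2-SVP in the gas phase. Outside that comparison, ωB97M-V/def2-TZVP, which benchmarks usually find more accurate, gives this step a barrier of 21.4 kcal/mol and a reaction energy of -31.5 kcal/mol on the same geometries.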